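`C[C:9]1(C)[C:5](=O)[O:4][C@H:1]1c1ccc([N+](=O)[O-])cc1`

C1 carries one hydrogen and a para-nitrophenyl group, C9 next to it carries two methyl groups, and C5 is the carbonyl carbon of the ester group, bonded to C9 and to the ring oxygen O4: `C[C:9]1(C)[C:5](=O)[O:4][C@H:1]1c1ccc([N+](=O)[O-])cc1>>C[C:9](C)=[CH:1]c1ccc([N+](=O)[O-])cc1.O=[C:5]=[O:4]`. The reactant is a lactone whose four-membered ring is closed by C1, O4, C5 and C9, with its one stereocentre at C1. The nitro group stands on the benzene ring carbon para to the one bonded to C1, so the whole benzene ring lies between it and C1. Its formal charges are the only ones in the drawing, and they stand unchanged on both sides of the arrow.

Reading across the arrow, two molecules stand on the right and the ring is gone. C5 departs with O4 and with its carbonyl oxygen as carbon dioxide. C1 and C9 stay behind in the alkene, which keeps the aryl group and the hydrogen on C1 and both methyl groups on C9. Two opposite edges of the ring are therefore lost: C9-C5 breaks, and C1-O4 breaks. The other two edges survive, and each of them, C9-C1 and O4-C5, rises to a double bond. No two atoms that stood apart in the reactant become bonded, and no hydrogen moves anywhere in the step. C1 is no stereocentre in the alkene, and the two methyl groups on C9 are alike, so the product has a single structure as drawn. The question left by the drawing is how high the saddle point between the two sides lies.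

No structure was relaxed in a solvent: each number there rests on single points at the gas-phase geometries and is set against the gas phase; energies are electronic, at B3LYP-D3(BJ)/def2-SVP, the barrier counted from the minimum at the reactant end of the path; 0.5 kcal/mol or less counts as about the same. The calculation gives this loss of carbon dioxide a barrier of 39.2 kcal/mol in the gas phase. In acetonitrile the conductor-like model lowers the barrier by 3.2 kcal/mol and SMD lowers it by 3.0 kcal/mol. In toluene the conductor-like model lowers the barrier by 1.7 kcal/mol and SMD lowers it by 1.3 kcal/mol. Of the two solvents in the conductor-like model, acetonitrile gives the lower barrier, by 1.5 kcal/mol. By charge is meant the IAO charge. The labelled atoms are C1, the ring carbon bearing the aryl group, O4, the ring oxygen, C5, the carbonyl carbon, and C9, the ring carbon bearing the two methyl groups; at them C9-C5 and C1-O4 break, while C9-C1 and O4-C5 each rise to a double bond. At the transition state the labelled atoms bear 0.25 e more charge, signs aside, than at the reactant end of the path. Take 100 steps computed alike whose labelled atoms bear over 0.10 e more charge, signs aside, at the transition state: acetonitrile in the conductor-like model lowers the barrier in 62 of them, leaves it about the same in 21 and raises it in 17; this step is among the 62 with the lower barrier; in SMD acetonitrile lowers this step's barrier.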